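As a bench chemist, I start with what hangs on each reacting atom in the step as drawn: `N#CC[N:6]=[N+:7]=[N-:8].COC(OC)/[CH:5]=[CH:2]\C>>COC(OC)[C@@H:5]1[N:8]=[N:7][N:6](CC#N)[C@@H:2]1C`. On the azide, N6 carries a methylene group that bears the cyano group, N7 is the middle nitrogen and N8 is the free end. N7 has a formal plus charge and N8 a formal minus charge. On the alkene, C2 carries a methyl group and C5 carries a carbon with two methoxy groups on it. Each of these two alkene carbons also has one hydrogen.

As drawn, from left to right, this step is a 1,3-dipolar cycloaddition of an azide to an alkene.

Reading the drawing across the arrow, N6-C2 and N8-C5 are the new bonds, so N6 ends up on the carbon with the methyl group and N8 on the carbon next to the one with the two methoxy groups. C2-C5 drops to a single bond, and so does N6-N7. The product has a ring of five atoms, three nitrogens and two carbons, and it shows no formal charges. N6 now has three neighbours: N7, C2 and the methylene group. The cyano group and the two methoxy groups are drawn alike on both sides. Two things are open for anyone planning to make this ring: how high the energy stands on the way, and where along the path the transition state sits.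

The setting, unless another is named: electronic energy, B3LYP-D3(BJ)/def2-SVP, the gas phase, with a barrier measured from the complex of the two partners. Throughout, bond orders are Wiberg bond orders in the IAO basis and charges are IAO charges.

The pairs to watch are N6 with C2 and N8 with C5. 4% into the stretch of the path in which the bonds change, the electronic energy at B3LYP-D3(BJ)/def2-SVP in the gas phase stands at 11.9 kcal/mol above the complex of the two partners; N6-C2 is 2.53 Å long (bond order 0.06), N8-C5 is 2.58 Å long (0.06).

Where along the path does the transition state lie? The transition state is reached at 41% of the stretch of the path in which the bonds change.

How high does the energy stand there? The climb comes out as a 20.1 kcal/mol barrier above the complex of the two partners, in electronic energy at B3LYP-D3(BJ)/def2-SVP in the gas phase. Beside it stands a 24.7 kcal/mol barrier above the complex of the two partners, in electronic energy at ωB97M-V/def2-TZVP//B3LYP-D3(BJ)/def2-SVP in the gas phase.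

How far have the two forming bonds come at that point? At the transition state the two forming bonds stand, on average, at 34% of their change in bond order; under 40% counts as early and over 60% as late, so it is early; the per cent of the stretch measures something else, the place on the way. The path runs in one stage.

Turn again to N6-C2 and N8-C5, now beyond the transition state. 97% into the stretch of the path in which the bonds change, the electronic energy at B3LYP-D3(BJ)/def2-SVP in the gas phase stands at 13.7 kcal/mol below the complex of the two partners; N6-C2 is 1.61 Å long (bond order 0.88), N8-C5 is 1.59 Å long (0.92).

At 97% of that stretch the path is not yet at its end: the energy there lies 7.8 kcal/mol above the minimum at the product end of the path. The calculation gives a reaction energy of -21.5 kcal/mol between the minima at the two ends of the path, in electronic energy at B3LYP-D3(BJ)/def2-SVP in the gas phase.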